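Start with what sits on the reacting atoms in this step: `COc1cccc([C:9]2=[C:1](C#N)[C@H:2]3O[C@@H:7]2[CH:5]=[CH:4]3)c1>>COc1cccc([C:9]#[C:1]C#N)c1.o1[cH:2][cH:4][cH:5][cH:7]1`. As drawn, from left to right, this step is a retro-Diels-Alder loss of an alkyne from a 7-oxanorbornadiene to a furan.

What do you see on the left? One bicyclic molecule: a six-membered carbon ring of C1, C2, C4, C5, C7 and C9, spanned by a single oxygen bridge between C2 and C7. Those two bridgehead carbons each carry one hydrogen, and C2 is bonded to C1 and C4, while C7 is bonded to C9 and C5. Now, what sits on the two double bonds? The C9-C1 double bond has one substituent on each carbon and no hydrogen: C9 bears a benzene ring with a methoxy group meta to the point of attachment, and C1 bears a cyano group. The C4-C5 double bond carries one hydrogen on each carbon and no other group.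

Which bonds have to change? Two bonds break, C2-C1 and C7-C9: these are the single bonds that tie the substituted two-carbon unit to the bridgeheads. No new bond between separate atoms forms, and the oxygen stays bonded to C2 and C7 on both sides of the arrow. So what is new on the right? C9-C1 rises to a triple bond, with the aryl group on C9 and the cyano group on C1. C2-C4 and C5-C7 each rise to a double bond, and C4-C5 drops to a single bond, which leaves a five-membered ring of the oxygen with four carbons, each bearing one hydrogen.

Geometries from B3LYP-D3(BJ)/def2-SVP; on them electronic energies in the gas phase, barriers from the reactant at its lowest located minimum. 34.2 kcal/mol at B3LYP-D3(BJ)/def2-SVP, 32.8 kcal/mol at B3LYP-D3(BJ)/def2-TZVP: this step's barrier moves by -1.4 kcal/mol between the two. In its class, 153 steps computed alike, the same change comes to -1.6 kcal/mol in the median and to between -2.4 kcal/mol and -1.2 kcal/mol in eight of ten: this step lies inside that span. For a next step of this class computed alike: add the class's median to the barrier at B3LYP-D3(BJ)/def2-SVP and allow for 0.8 kcal/mol: so near the sum came to the barrier at B3LYP-D3(BJ)/def2-TZVP in eight of ten or more of these steps. This step's own sum, 32.6 kcal/mol, misses its barrier at B3LYP-D3(BJ)/def2-TZVP by 0.2 kcal/mol: within the allowance. B3LYP-D3(BJ)/def2-TZVP puts this step's barrier too low: on the same geometries ωB97M-V/def2-TZVP gives 40.9 kcal/mol.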